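The bonds to make in `[N-:9]=[N+:7]=[O:1].C1CC([CH:4]=[CH2:8])C1>>C1CC([C@@H:4]2[N:9]=[N:7][O:1][CH2:8]2)C1` are O1-C8 and N9-C4. C8-C4 drops to a single bond. O1-N7 drops to a single bond. As drawn, from left to right, this step is a 1,3-dipolar cycloaddition of nitrous oxide to an alkene.

I read the partners now. In `[N-:9]=[N+:7]=[O:1]` the chain runs N9, N7, O1, with N9 and O1 at its two ends. N9 carries the formal negative charge and N7 the formal positive charge. In `[CH2:8]=[CH:4]C1CCC1` C4 holds the four-membered carbon ring, and C8 is the bare methylene end. So O1 joins C8, N9 joins C4, and a ring closes through C4, N9, N7, O1 and C8. The product `C1CC([C@H]2CON=N2)C1` shows no formal charges as drawn.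

At the saddle point the reacting atoms form a ring of five atoms. I fix the level of the geometries next. The saddle point and the minima on both sides are optimised at B3LYP-D3(BJ)/def2-SVP. Every other level is a single point on those geometries.

That leaves me with open questions. How high is the saddle point? What is the reaction energy? What does each other level give for these two quantities, and what is the shift in the barrier? I take the levels one at a time.

Unless the sentence names something else, read every energy as electronic energy at B3LYP-D3(BJ)/def2-SVP in the gas phase and every barrier as measured from the separated molecules. I start with the geometry's own level. There the calculation gives a barrier of 23.3 kcal/mol above the separated molecules, in electronic energy at B3LYP-D3(BJ)/def2-SVP in the gas phase. For the two ends of the step I have a reaction energy that comes to -8.9 kcal/mol between the separate, relaxed molecules of the two sides, in electronic energy at B3LYP-D3(BJ)/def2-SVP in the gas phase.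

Now I move to the next level. This single point yields a barrier of 25.6 kcal/mol above the separated molecules, in electronic energy at B3LYP/6-31G(d)//B3LYP-D3(BJ)/def2-SVP in the gas phase. The two ends of the step come out with a reaction energy that comes to -8.9 kcal/mol between the separate, relaxed molecules of the two sides, in electronic energy at B3LYP/6-31G(d)//B3LYP-D3(BJ)/def2-SVP in the gas phase. I write down the shift. Set against B3LYP-D3(BJ)/def2-SVP, B3LYP/6-31G(d)//B3LYP-D3(BJ)/def2-SVP raises the barrier, counted from the separated molecules, by 2.3 kcal/mol; both barriers are in electronic energy in the gas phase.

One level remains. I take the saddle point and find a barrier of 25.5 kcal/mol above the separated molecules, in electronic energy at M06-2X/6-31G(d)//B3LYP-D3(BJ)/def2-SVP in the gas phase. Then I take the two ends of the step and find a reaction energy that comes to -19.1 kcal/mol between the separate, relaxed molecules of the two sides, in electronic energy at M06-2X/6-31G(d)//B3LYP-D3(BJ)/def2-SVP in the gas phase. One shift is still open. Set against B3LYP-D3(BJ)/def2-SVP, M06-2X/6-31G(d)//B3LYP-D3(BJ)/def2-SVP raises the barrier, counted from the separated molecules, by 2.2 kcal/mol; both barriers are in electronic energy in the gas phase. Outside that comparison, ωB97M-V/def2-TZVP, which benchmarks usually find more accurate, gives this step a barrier of 28.4 kcal/mol and a reaction energy of -12.8 kcal/mol on the same geometries.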